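`c1cc(-c2ccoc2)[n:4][c:9]([N:2]=[N+:7]=[N-:6])c1>>c1cc(-c2ccoc2)[n:4]2[n:6][n:7][n:2][c:9]2c1`

`c1cncc(-c2ccc[c:9]([N:2]=[N+:7]=[N-:6])[n:4]2)c1>>c1cncc(-c2ccc[c:9]3[n:2][n:7][n:6][n:4]23)c1`

The two reactions drawn here belong to one class: read from left to right, each is an azide-tetrazole ring closure.

The single change between the two structures is one ring substituent: the 3-furyl member carries a 3-furyl group, and the 3-pyridyl member carries a 3-pyridyl group. The 3-furyl group is a five-membered ring with one oxygen atom, and the 3-pyridyl group is a six-membered ring with one nitrogen atom. Each reactant is built on a pyridine ring with two substituents, one on either side of the ring nitrogen N4. On C9 stands an azide group, a chain of three nitrogen atoms: N2 is bonded to C9, N7 is the middle atom with a formal positive charge, and N6 is the terminal atom with a formal negative charge. The varied group stands on the other ring carbon bonded to N4. It therefore sits next to an atom that gains a bond, and none of its own atoms gains or loses one. In both reactions one bond forms, N4-N6, and no bond breaks as drawn. The C9-N2 bond gains double-bond character. The atoms N4, N6, N7, N2 and C9 then make up a new five-membered ring. Each product is a fused bicycle in which this tetrazole ring shares C9 and N4 with the six-membered ring, and its drawing has no formal charges.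

Both kinds of energy are computed on one set of geometries, optimised at B3LYP-D3(BJ)/def2-SVP, with the harmonic frequencies from there; two barriers that lie 1.0 kcal/mol or less apart count as too close to call; for either member a barrier is the height above the reactant at its lowest located minimum; the level and the medium stay the same throughout: B3LYP-D3(BJ)/def2-SVP, in the gas phase; for the free energies every molecule counts as an ideal gas at 1 atm and 298.15 K.

In electronic energy the barrier is 19.6 kcal/mol for the 3-furyl member and 20.8 kcal/mol for the 3-pyridyl member; the 3-furyl member's is the lower by 1.2 kcal/mol.

In free energy, the 3-furyl member has a barrier of 20.1 kcal/mol and the 3-pyridyl member one of 21.8 kcal/mol; the 3-furyl member's is the lower by 1.7 kcal/mol.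

From electronic energy to free energy the 3-furyl member's barrier moves by +0.5 kcal/mol and the 3-pyridyl member's by +1.0 kcal/mol: the gap (the 3-pyridyl member's barrier less the 3-furyl member's) goes from +1.2 kcal/mol to +1.7 kcal/mol and so moves by 0.5 kcal/mol.

Among 442 counted pairs that 386 reactions of the class form, 0.3 kcal/mol is the median size of a barrier's move and 0.1 kcal/mol that of a gap's; eight of ten gaps move by 0.3 kcal/mol or less; among the 85 pairs with a called gap in electronic energy the order is the same in free energy for 82, the other way round for none and too close to call for 3; this pair is among those counted.

For a further pair of this class, what the gap is in electronic energy serves as the estimate in free energy, and eight of ten stay within 0.3 kcal/mol of that; the barriers themselves move at least twice as far: 0.3 kcal/mol in the median against 0.1 kcal/mol; these numbers leave aside how near the harmonic treatment comes to the truth.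

Here the gap moves by 0.5 kcal/mol, which is beyond the allowance of 0.3 kcal/mol; the pair's order holds: the 3-furyl member has the lower barrier in electronic energy and in free energy.

How often such an estimate holds was counted on some computed cases of the class; for further cases it may hold less often.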